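Groups at the reacting atoms, straight from the drawing of this step: `[CH2:7]=[O+:3][O-:4].CC(=O)/[CH:2]=[CH:8]/N(C)C>>CC(=O)[C@H:2]1[O:4][O:3][CH2:7][C@@H:8]1N(C)C`.

As drawn, from left to right, this step is a 1,3-dipolar cycloaddition of a carbonyl oxide to an alkene.

On the left, one partner is a three-atom chain of C7, O3 and O4. C7 is a methylene end, double-bonded to O3. O3 carries a formal positive charge, and O4, at the other end of the chain, carries a formal negative charge. The second partner is an alkene with one hydrogen on each of its carbons, C2 and C8. C2 bears an acetyl group, C8 bears a dimethylamino group through its nitrogen, and these two groups are drawn trans across the double bond.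

On the right stands a single neutral molecule, a five-membered ring with the atoms in the order C2, O4, O3, C7, C8, and C8 closes back onto C2. Two bonds are new on this side: C7-C8 forms, and O4-C2 forms. C7-O3 drops to a single bond. C8-C2 drops to a single bond. The formal charges on O3 and O4 are gone. In the ring, C2 bears the acetyl group beside O4, and C8 bears the dimethylamino group beside C7. Both of these carbons are drawn as stereocentres.

Each reaction energy is taken between the separate, relaxed molecules of the two sides; all energies are electronic energies in the gas phase; the geometries come from B3LYP-D3(BJ)/def2-SVP and stay the same at both levels.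

From B3LYP-D3(BJ)/def2-SVP to B3LYP-D3(BJ)/def2-TZVP this step's reaction energy goes from -52.9 kcal/mol to -46.0 kcal/mol; that is a shift of +6.9 kcal/mol.

Over 241 counted steps of this class, the same change of level shifts the reaction energy by +7.1 kcal/mol in the median, by +6.5 kcal/mol to +8.1 kcal/mol in eight of ten; this step, one of those counted, lies inside that span.

As to a further step of the class, the estimate of the reaction energy at B3LYP-D3(BJ)/def2-TZVP is the value at B3LYP-D3(BJ)/def2-SVP plus 7.1 kcal/mol, give or take 1.0 kcal/mol (how far the span above reaches from its median); what the margin covers is the shift's spread among the counted steps, not the error of either level.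

Worked on this step, -52.9 kcal/mol plus 7.1 kcal/mol makes -45.8 kcal/mol, against -46.0 kcal/mol at B3LYP-D3(BJ)/def2-TZVP; 0.2 kcal/mol apart, inside the margin. B3LYP-D3(BJ)/def2-TZVP puts this step's reaction energy too high: on the same geometries ωB97M-V/def2-TZVP gives -58.9 kcal/mol.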